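Take the structures as drawn: `Cc1ccc([C:2](=[O:1])[CH2:6][SiH:9](C)C)cc1>>Cc1ccc([C:2]([O:1][SiH:9](C)C)=[CH2:6])cc1`. C2 bears the carbonyl oxygen O1, the methylene carbon C6 and a benzene ring whose methyl group stands para. C6 in turn carries Si9, which holds two methyl groups and one hydrogen. What must change? Si9-O1 forms and Si9-C6 breaks. C6-C2 rises to a double bond and C2-O1 drops to a single bond. As drawn, from left to right, this step is a 1,3-shift of a silyl group from carbon to oxygen.

What height should one look for? The forecaster pictured Si9 bridging C6 and O1 at the saddle point. It reasoned that the oxygen lone pair attacks silicon and that the carbon-silicon bond stretches. It thought the hydrogen on silicon would ease the approach of O1. How far down should the product lie? The forecaster argued that a silicon-oxygen bond is stronger than a silicon-carbon bond. It judged the double bond conjugated to the ring a good replacement for the carbonyl, and it expected the product below the reactant.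

Those are expectations; what does the saddle point cost? Before a number means anything, its terms need fixing. What follows is electronic energy at ωB97M-V/def2-TZVP on geometries from B3LYP-D3(BJ)/def2-SVP in the gas phase wherever nothing else is named, with each barrier counted from the reactant at its lowest located minimum. On those terms the calculation arrives at a barrier in electronic energy above the reactant at its lowest located minimum at ωB97M-V/def2-TZVP//B3LYP-D3(BJ)/def2-SVP in the gas phase that comes to 29.2 kcal/mol. The blind forecast of 32.0 kcal/mol for the barrier in electronic energy above the reactant at its lowest located minimum at ωB97M-V/def2-TZVP//B3LYP-D3(BJ)/def2-SVP in the gas phase lies 2.8 kcal/mol over the calculated value.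

Is that the only number one may quote? The ladder of kinds of energy starts there. Its next rung is a barrier in electronic energy with zero-point energy above the reactant at its lowest located minimum at ωB97M-V/def2-TZVP//B3LYP-D3(BJ)/def2-SVP in the gas phase that comes to 28.2 kcal/mol. The enthalpy of activation is the heat taken up at constant pressure in going from the reactant to the saddle point. For that quantity the rung reads as a barrier in enthalpy above the reactant at its lowest located minimum at ωB97M-V/def2-TZVP//B3LYP-D3(BJ)/def2-SVP in the gas phase that comes to 27.9 kcal/mol. Going from electronic energy to enthalpy at B3LYP-D3(BJ)/def2-SVP in the gas phase lowers the barrier, counted from the reactant at its lowest located minimum, by 1.3 kcal/mol.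

What does free energy say? One rung on stands a barrier in free energy (harmonic, 1 atm) above the reactant at its lowest located minimum at ωB97M-V/def2-TZVP//B3LYP-D3(BJ)/def2-SVP in the gas phase that comes to 28.7 kcal/mol. Going from electronic energy to free energy (harmonic, 1 atm) at B3LYP-D3(BJ)/def2-SVP in the gas phase moves the barrier, counted from the reactant at its lowest located minimum, by 0.5 kcal/mol, which counts as about the same. What of the low modes? Their treatment brings a barrier in free energy (low modes after Grimme, 1 atm) above the reactant at its lowest located minimum at ωB97M-V/def2-TZVP//B3LYP-D3(BJ)/def2-SVP in the gas phase that comes to 28.7 kcal/mol. And the standard state? Here stands a barrier in free energy (harmonic, 1 M) above the reactant at its lowest located minimum at ωB97M-V/def2-TZVP//B3LYP-D3(BJ)/def2-SVP in the gas phase that comes to 28.7 kcal/mol. Its companion is a barrier in free energy (low modes after Grimme, 1 M) above the reactant at its lowest located minimum at ωB97M-V/def2-TZVP//B3LYP-D3(BJ)/def2-SVP in the gas phase that comes to 28.7 kcal/mol.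

One question remains: from where is all this counted? The minimum at the reactant end of the path is a zero of its own, and from it the climb comes out as a barrier in electronic energy above the minimum at the reactant end of the path at ωB97M-V/def2-TZVP//B3LYP-D3(BJ)/def2-SVP in the gas phase that comes to 29.2 kcal/mol.

Where does the step lead? The path ends with a -7.3 kcal/mol reaction energy in electronic energy between the minima at the two ends of the path at ωB97M-V/def2-TZVP//B3LYP-D3(BJ)/def2-SVP in the gas phase. The calculation also has a -5.0 kcal/mol reaction energy in electronic energy between the minima at the two ends of the path at B3LYP-D3(BJ)/def2-SVP in the gas phase. The step shows a -7.9 kcal/mol reaction energy in electronic energy between the separate, relaxed molecules of the two sides at ωB97M-V/def2-TZVP//B3LYP-D3(BJ)/def2-SVP in the gas phase. The blind forecast of -19.0 kcal/mol for the reaction energy in electronic energy between the separate, relaxed molecules of the two sides at ωB97M-V/def2-TZVP//B3LYP-D3(BJ)/def2-SVP in the gas phase lies 11.1 kcal/mol under the calculated value.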